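`CO/[CH:8]=[CH:6]/[CH:9]=[CH:4]/C.O=C[CH:7]=[CH2:2]`

I start with the bonds. C4-C2 forms. C8-C7 forms. Those are the two new bonds between the two molecules. Within the diene `CO/[CH:8]=[CH:6]/[CH:9]=[CH:4]/C`, C4-C9 drops to a single bond and C6-C8 drops to a single bond, while C9-C6 rises to a double bond. Within `O=C[CH:7]=[CH2:2]`, C2-C7 drops to a single bond. I check the ends. C8 bears the methoxy group, C4 bears the methyl group. C7 bears the aldehyde group, C2 is the methylene end. In the product `CO[C@@H:8]1[CH:6]=[CH:9][C@H:4](C)[CH2:2][C@H:7]1C=O` the methoxy carbon and the aldehyde-bearing carbon are therefore neighbours.

Now the saddle point. The reacting atoms form a ring of six atoms there, the diene is s-cis, and the approach is exo. The saddle point and the minima on both sides were optimised at B3LYP-D3(BJ)/def2-SVP in the gas phase. Each other level named below is a single point on those geometries.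

What do I want to know? How high is the barrier at the level of the geometries? What does each other level do to that number? I fix the convention before any energy: energies are given in electronic energy at B3LYP-D3(BJ)/def2-SVP in the gas phase, unless something else is named, and a barrier is counted from the separated molecules.

Shifts come before barriers. I take the levels by name, one after another. I begin with the Minnesota level: in electronic energy in the gas phase, the change from B3LYP-D3(BJ)/def2-SVP to M06-2X/6-311+G(d,p)//B3LYP-D3(BJ)/def2-SVP raises the barrier, counted from the separated molecules, by 5.3 kcal/mol. Next in the alphabet: in electronic energy in the gas phase, the change from B3LYP-D3(BJ)/def2-SVP to PBE0-D3(BJ)/def2-TZVP//B3LYP-D3(BJ)/def2-SVP raises the barrier, counted from the separated molecules, by 1.1 kcal/mol. Then the range-separated family, beginning with its triple-zeta member: in electronic energy in the gas phase, the change from B3LYP-D3(BJ)/def2-SVP to ωB97M-V/def2-TZVP//B3LYP-D3(BJ)/def2-SVP raises the barrier, counted from the separated molecules, by 7.8 kcal/mol. Two levels remain, and they share a functional name. For the one with the Pople basis, in electronic energy in the gas phase, the change from B3LYP-D3(BJ)/def2-SVP to ωB97X-D/6-311+G(d,p)//B3LYP-D3(BJ)/def2-SVP raises the barrier, counted from the separated molecules, by 5.9 kcal/mol. For the one that keeps the basis of the geometries, in electronic energy in the gas phase, the change from B3LYP-D3(BJ)/def2-SVP to ωB97X-D/def2-SVP//B3LYP-D3(BJ)/def2-SVP raises the barrier, counted from the separated molecules, by 4.0 kcal/mol.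

Five shifts noted. Now I want the reaction energy of the step, and I keep it apart from the barriers. At the level of the geometries the calculation finds a reaction energy in electronic energy between the separate, relaxed molecules of the two sides at B3LYP-D3(BJ)/def2-SVP in the gas phase that comes to -36.2 kcal/mol. I leave the other reaction energies aside and go back to the saddle point.

Last, the barriers themselves, in the same order of levels, with the geometry's own level at the head: on the geometries optimised at B3LYP-D3(BJ)/def2-SVP, the saddle point's and those of the minima on both sides, the barrier in electronic energy above the separated molecules in the gas phase comes to 8.5 kcal/mol at B3LYP-D3(BJ)/def2-SVP, 13.8 kcal/mol at M06-2X/6-311+G(d,p), 9.6 kcal/mol at PBE0-D3(BJ)/def2-TZVP, 16.3 kcal/mol at ωB97M-V/def2-TZVP, 14.4 kcal/mol at ωB97X-D/6-311+G(d,p) and 12.5 kcal/mol at ωB97X-D/def2-SVP.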